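`Fc1ccc(/[CH:5]=[CH:2]/[CH2:9][B:1](Cl)Cl)cc1`

The reactant carries a dichloroboryl group on the methylene carbon C9. C9 is bonded to C2, C2 is double-bonded to C5, and C5 bears a benzene ring with fluorine para to it. In the product B1 stands on C5, which holds the ring, one hydrogen and the vinyl unit C2-C9. The reaction as drawn is `Fc1ccc(/[CH:5]=[CH:2]/[CH2:9][B:1](Cl)Cl)cc1>>Fc1ccc([C@@H:5]([CH:2]=[CH2:9])[B:1](Cl)Cl)cc1`. The step drawn here, read from left to right, is a 1,3-borotropic shift of an allylboron compound. B1-C5 forms and B1-C9 breaks. In the drawing, C9-C2 rises to a double bond and C2-C5 drops to a single bond.

From these structures the forecaster reasoned that the empty orbital on B1 would interact with the pi bond. It pictured boron bridging C5 and C9 in a compact cyclic arrangement. The path should then run in one continuous stage, and the forecaster argued that bond making and bond breaking would be coupled tightly enough to change together. The forecaster thought that lone-pair donation from the two chlorines would make B1 a weaker electrophile and raise the barrier. The forecaster guessed a single figure for that barrier. It reasoned that the conjugation of the double bond with the ring would be lost in the product. The product should therefore lie above the reactant, and the forecaster concluded that the transition state would stand central along the path.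

Now to the calculation. What follows is electronic energy at B3LYP-D3(BJ)/def2-SVP in the gas phase, with each barrier counted from the minimum at the reactant end of the path, wherever nothing else is named. Throughout, charges are IAO charges and bond orders are Wiberg bond orders in the IAO basis. The atoms to watch are B1, C5 and C9. The point at 2% of the stretch of the path in which the bonds change has an electronic energy at B3LYP-D3(BJ)/def2-SVP in the gas phase of 9.7 kcal/mol above the minimum at the reactant end of the path, with 2.58 Å for B1-C5 (bond order 0.11), 1.58 Å for B1-C9 (0.95).

How does the whole stretch run? The blind forecast that the path would run in one stage holds: along the path the bonds change in one stage.

Where does the transition state lie? The transition state is reached at 57% of the stretch of the path in which the bonds change. As for its position, the blind forecast that the transition state would be central holds: the two forming and breaking bonds have made 57% of their change in bond order at the transition state, on average: by that measure (under 40% early, over 60% late) it is central; where it lies on the way, in per cent of the stretch, is another measure.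

In what order do the bonds at B1 change? B1-C5 has made half of its change by 48% of the stretch of the path in which the bonds change, and B1-C9 has made half of its change by 58% of that stretch. At the transition state, B1-C9 is less advanced than B1-C5. On the sequence, the blind forecast that the two bonds would change together along the path has the numbers leaning against it: they put B1-C5 ahead, though not by enough on every measure for a firm call.

How high is the transition state? The climb comes out as a 22.4 kcal/mol barrier at ωB97M-V/def2-TZVP//B3LYP-D3(BJ)/def2-SVP in the gas phase, in electronic energy, above the minimum at the reactant end of the path. On the path's own profile the climb is a 26.1 kcal/mol barrier at B3LYP-D3(BJ)/def2-SVP in the gas phase, in electronic energy, above the minimum at the reactant end of the path. The blind forecast of 22.0 kcal/mol for the barrier in electronic energy above the minimum at the reactant end of the path at B3LYP-D3(BJ)/def2-SVP in the gas phase came out 4.1 kcal/mol too low.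

Beyond the transition state the bonds to read are again B1-C5 and B1-C9. The point at 74% of the stretch of the path in which the bonds change has an electronic energy at B3LYP-D3(BJ)/def2-SVP in the gas phase of 22.0 kcal/mol above the minimum at the reactant end of the path, with 1.62 Å for B1-C5 (bond order 0.83), 2.23 Å for B1-C9 (0.26). From the point at 74% of that stretch the energy has 15.9 kcal/mol yet to fall to the minimum at the product end of the path. The calculation gives a reaction energy of 6.1 kcal/mol at B3LYP-D3(BJ)/def2-SVP in the gas phase, in electronic energy, between the minima at the two ends of the path.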